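`[H]/N=[C:1]([C:7](=C)O)/[CH:4]=[C:9](\C)N`

Notes to self on this rearrangement. One bond has to be made, C7-C9, and one has to be broken, C7-C1. The reactant is `[H]/N=[C:1]([C:7](=C)O)/[CH:4]=[C:9](\C)N` and the product is `C=[C:7](O)[C:9](C)(N)[CH:4]=[C:1]=N`.

Reading the reactant as drawn: C1 is the imine carbon. It carries C7, which is the carbon of the enol unit with the hydroxyl group and a terminal methylene, and it carries C4. C4 is doubly bonded to C9, and C9 holds a methyl group and an amino group. In the product C7 is attached to C9, so C9 now has four single bonds: to the methyl group, the amino group, C7 and C4. As drawn, C9-C4 drops to a single bond and C1-C4 rises to a double bond, which leaves C1 with two cumulated double bonds, one to C4 and one to nitrogen. In effect the enol unit migrates along the chain from one end, C1, to the other end, C9, with C4 in between. The reacting atoms C7, C1, C4 and C9 form a ring of four atoms at the transition state.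

Questions to carry along the path. How high is the barrier? Where on the path does the transition state lie? Where do the forming and the breaking bond each reach the midpoint of their change? Does the path have one stage or several?

Conventions before any numbers: charges are IAO charges and bond orders are Wiberg bond orders in the IAO basis; energies are given in electronic energy at B3LYP-D3(BJ)/def2-SVP in the gas phase, unless something else is named, and a barrier is counted from the minimum at the reactant end of the path.

Start near the reactant end and look at where C7 stands relative to its old partner C1 and its new partner C9. In the calculation, at 5% of the stretch of the path in which the bonds change the electronic energy at B3LYP-D3(BJ)/def2-SVP in the gas phase is 49.6 kcal/mol above the minimum at the reactant end of the path, with C7-C9 at 2.34 Å (bond order 0.06), C7-C1 at 1.58 Å (0.91).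

Next thing to locate is the top of the profile. On the computed path, the transition state comes at 44% of the stretch of the path in which the bonds change, and judged by how far the bond changes have come, the transition state is central. For the two bonds to C7, C7-C1 reaches half of its change at 45% of the stretch of the path in which the bonds change, and C7-C9 reaches half of its change at 50% of that stretch. As for the overall form, the path runs in one stage.

Now go past the top and check the same two distances to C7 on the product side. There, at 76% of the stretch of the path in which the bonds change the electronic energy at B3LYP-D3(BJ)/def2-SVP in the gas phase is 53.5 kcal/mol above the minimum at the reactant end of the path, with C7-C9 at 1.82 Å (bond order 0.75), C7-C1 at 2.17 Å (0.12).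

That leaves the height of the climb. The path itself has a barrier of 74.4 kcal/mol in electronic energy above the minimum at the reactant end of the path at B3LYP-D3(BJ)/def2-SVP in the gas phase. A single-point energy on the same geometries gives a barrier of 77.5 kcal/mol in electronic energy above the minimum at the reactant end of the path at ωB97M-V/def2-TZVP//B3LYP-D3(BJ)/def2-SVP in the gas phase.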